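`[Ni:6](<-[P:1](C(C)(C)C)(C(C)(C)C)C(C)(C)C)([CH2:3][CH2:4]c1ccc(NC(=O)c2sc(N)c(C(N)=O)c2C)cc1C)[Cl:5]`

The organic partner is an ethyl chain bonded to Ni6 through C3, and its C4 carries H4 and a benzene ring with a methyl group; an amide links that ring to a thiophene bearing methyl, amino and carboxamide groups. Here is the step: `[Ni:6](<-[P:1](C(C)(C)C)(C(C)(C)C)C(C)(C)C)([CH2:3][CH2:4]c1ccc(NC(=O)c2sc(N)c(C(N)=O)c2C)cc1C)[Cl:5]>>[NiH:6]<-1(<-[CH:4](c2ccc(cc2C)NC(=O)c2c(C)c(C(=O)N)c(N)s2)=[CH2:3]1)(<-[P:1](C(C)(C)C)(C(C)(C)C)C(C)(C)C)[Cl:5]`. The step is the loss of a beta hydrogen from a nickel alkyl to the metal. What sits on the metal? In the starting complex Ni6 bears tri-tert-butylphosphine and chloride. OrbMol v2 (a neural network potential) yielded the structures and energies. Which bonds change? As drawn, Ni6-H4 forms while C4-H4 breaks; C4 joins Ni6 as part of the bound alkene. At the start H4 and C4 are held by Ni6 in an agostic contact, which the drawing omits. On Ni6, C3 lies opposite P1 at the start and the former H4 opposite Cl5 at the end, and no rearranged form was computed.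

The forecaster saw the structures, the type of step, the method and a remark on the start, and no number. The forecaster read the start as a crowded nickel alkyl in which the bulky phosphine left open the very site H4 already held, and since H4 and C4 already touched Ni6, no rotation or ligand loss was needed and the barrier ought to be low. It reasoned that C3 and P1, both strong donors set against each other across the metal, weakened Ni6-C3 and eased its turn into an alkene contact, while the weak chloride across from H4 suited a growing hydride. The neutral, electron-rich metal was judged less electrophilic than a cationic one, yet back-donation into the breaking C4-H4 bond was thought to help. The forecaster judged that the aryl group on C4 steadied the growing alkene, though its methyl group twisted the ring and limited the gain, and it set aside the remote amide and aminothiophene. Weighing the new nickel-hydride bond and the kept alkene against the lost carbon-hydrogen bond and the strong alkyl bond, with a little added crowding round the tert-butyl groups, it called the step mildly uphill. It placed the saddle point late along the path of H4 to Ni6, with the agostic contact having already pulled that distance in, near a finished hydride bond.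

Now for the calculation. OrbMol v2 approximates ωB97M-V/def2-TZVPD; a small network taught at that level on similar steps corrected the electronic energies. The complex was taken as a singlet throughout. Barriers count from the starting form, as gas-phase electronic energy. How far is it to the top? The step takes a climb of 2.6 kcal/mol to the saddle point. A single starting conformer lies behind the barrier. For the barrier the guess was 7.0 kcal/mol, 4.4 kcal/mol too high. And the end of the step? The step ends 1.1 kcal/mol above its start. The forecast of 4.0 kcal/mol for the end minus the start turned out 2.9 kcal/mol too high. How firm are these energies? One barrier of the step, forward or back, lies near the method's error. What do they leave out? Electronic energies include no zero-point energy, while a hydrogen moves in this step. The reverse barrier stays below one kcal/mol once zero-point energy is added.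

How do the atoms move? C4-H4 is 1.23 Å in the reactant form. The saddle-point length of C4-H4 is left out, as the method fixes it less well. Ni6-H4 reads 1.43 Å in the transition structure, against 1.58 Å in the reactant form and 1.42 Å in the product form. For Ni6-H4 at the saddle point the forecast was 1.48 Å, 0.05 Å too long. And the carbons on the metal? In the reactant form Ni6-C4 stands at 2.11 Å. In the reactant form Ni6-C3 is 1.89 Å, at the saddle point 2.02 Å. In the reactant form C3-C4 is 1.47 Å, at the transition state 1.39 Å, in the product form 1.36 Å. What about the other ligands? In the reactant form Ni6-P1 is 2.32 Å, at the transition state 2.24 Å, in the product form 2.18 Å. Ni6-Cl5 is 2.18 Å in the reactant form, 2.23 Å in the transition structure and 2.25 Å in the product form. The angle C3-Ni6-Cl5 reads 89° in the transition state, against 92° in the reactant form and 87° in the product form. Only this one step of the cycle was calculated.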